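The forecaster thought first of a sideways shift of a two-atom unit across one carbon. The structures show what has to happen. In the reactant `C=[C:4](N=C=O)[N+:1]#[C-:5]` the carbon C4 carries a terminal methylene group through a double bond, an isocyanate group through its nitrogen, and the isocyanide group through N1. The terminal atom C5 holds the formal negative charge and N1 the formal positive one. In the product `C=[C:4](N=C=O)[C:5]#[N:1]` the same unit is attached the other way round, through C5, and the formal charges are gone. The bond C4-N1 breaks and the bond C4-C5 forms, and the methylene and isocyanate groups are drawn unchanged on both sides.

The forecaster pictured C4, N1 and C5 as a triangle in which every pair of atoms would keep some bonding. It reasoned that the migrating unit would slide across C4, so that the old and the new bond should each be partly present at the top of the path. Both contacts to C4 were expected to be stretched beyond ordinary single bonds, and the forecaster assumed that the bridge would be close to symmetric. From that symmetry the forecaster judged that the transition state would be central. For the height of the climb, the forecaster argued that bending the linear unit and turning the lone pair on C5 toward C4 should be costly. It thought that the double bond and the isocyanate nitrogen on C4 could spread the positive character left by the departing N1 (mistakenly in the case of the double bond, whose π orbital is orthogonal to the orbital that N1 vacates on C4), and it expected this to take something off the cost.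

The geometry comes before the energy. In the calculation the reacting atoms C4, N1 and C5 make up a ring of three atoms at the saddle point, and the path runs in one stage. The bond to nitrogen starts as C4-N1 measuring 1.39 Å at the reactant end of the path, and the optimised saddle point has C4-N1 measuring 1.77 Å at the transition state. For this contact, the forecast of 1.80 Å for C4-N1 is 0.03 Å longer than the calculated value and counts as a hit. The other side of the triangle is C4-C5 measuring 1.66 Å, and it ends as C4-C5 measuring 1.44 Å at the product end of the path. The blind forecast of 1.85 Å for C4-C5 at the transition state is 0.19 Å longer than the calculated value.

Lengths alone leave open how much bonding each contact carries, and for that a convention is needed: the charges are IAO charges and the bond orders are of Wiberg's kind, in the IAO basis, at B3LYP-D3(BJ)/def2-SVP. The analysis yields C4-C5 with a bond order of 0.65 at the transition state and C4-N1 with a bond order of 0.45. Set against the end points, C4-C5 has covered 60% of the way to its product bond order, and C4-N1 has covered 58% of the way to its product bond order. As an average, the two forming and breaking bonds have made 59% of their change in bond order on average, and the same analysis assigns a synchronicity of 0.99 at the transition state. On the place of the saddle point along the path, the blind forecast that the transition state would be central holds: this is a central transition state.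

The energies remain, and their convention is stated once: barriers are counted from the minimum at the reactant end of the path; unless something else is named they are given in electronic energy, in the gas phase, at ωB97M-V/def2-TZVP//B3LYP-D3(BJ)/def2-SVP. Across the whole step the computation arrives at a reaction energy in electronic energy between the minima at the two ends of the path at ωB97M-V/def2-TZVP//B3LYP-D3(BJ)/def2-SVP in the gas phase that comes to -18.0 kcal/mol. The climb to the three-atom ring is a 34.7 kcal/mol barrier in electronic energy above the minimum at the reactant end of the path at ωB97M-V/def2-TZVP//B3LYP-D3(BJ)/def2-SVP in the gas phase. Against this figure, the blind forecast of 37.0 kcal/mol for the barrier in electronic energy above the minimum at the reactant end of the path at ωB97M-V/def2-TZVP//B3LYP-D3(BJ)/def2-SVP in the gas phase lies 2.3 kcal/mol over the calculated value.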